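Read as drawn, the groups on and next to the reacting atoms can be picked out from the labelled reaction: `CC(=O)[N-:4][N+:8](C)=[CH2:5].COB(OC)[C:7]#[CH:1]>>COB(OC)[C:7]1=[CH:1][CH2:5][N:8](C)[N:4]1C(C)=O`. The step drawn here, read from left to right, is a 1,3-dipolar cycloaddition of an azomethine imine to an alkyne. In the azomethine imine, N4 bears an acetyl group and the formal negative charge. Its neighbour N8 bears a methyl group and the formal positive charge, and a double bond joins N8 to C5, a methylene carbon with two hydrogens. The alkyne has a triple bond between C1 and C7. C1 carries one hydrogen, and C7 carries a boron atom with two methoxy groups. Two bonds form in this step. The bond C5-C1 forms between the methylene end and the hydrogen-bearing alkyne carbon, and the new bond N4-C7 links the acetyl-bearing nitrogen to the boron-bearing alkyne carbon. C5-N8 drops to a single bond, and C1-C7, triple in the alkyne, is a double bond in the product. The product is an uncharged five-membered ring of C7, C1, C5, N8 and N4. Every barrier is taken from the separated molecules; no structure was relaxed in a solvent model: each such model acts on the gas-phase geometries as they are; one level serves throughout, B3LYP-D3(BJ)/def2-SVP, and the energies are electronic. This step's barrier is 5.0 kcal/mol in a conductor-like polarizable continuum model of acetonitrile and 3.7 kcal/mol in the SMD (solvation model based on density) continuum model of acetonitrile; that makes a shift of -1.3 kcal/mol. With 207 steps of this class counted, this change of model moves the barrier by -0.7 kcal/mol in the median; -1.3 kcal/mol to -0.3 kcal/mol covers eight of ten steps; this step, itself counted, lies at the lower edge of that span. As for a further step of this class, to get the barrier in the SMD model of acetonitrile, take 0.7 kcal/mol off the one in the conductor-like model of acetonitrile; the margin that goes with the estimate is 0.6 kcal/mol, the span's greatest distance from the median; the margin is as wide as the shift scatters in the class and says nothing of a model's accuracy; the margin of this class is larger than half of its median shift (0.6 kcal/mol against 0.7 kcal/mol): in eight of ten counted steps the barrier shifts the same way, by -1.3 kcal/mol at one end and -0.3 kcal/mol at the other. Carried out on this step, the rule gives 5.0 kcal/mol less 0.7 kcal/mol, that is 4.3 kcal/mol; the barrier computed in the SMD model of acetonitrile is 3.7 kcal/mol, so that 0.6 kcal/mol lies between the two, inside the margin; the barrier in the conductor-like model of acetonitrile, left as it is, lies 1.3 kcal/mol from the value computed in the SMD model of acetonitrile. On the same geometries the more reliable ωB97M-V/def2-TZVP puts this step's gas-phase barrier 7.4 kcal/mol higher than B3LYP-D3(BJ)/def2-SVP does.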